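`[H]/N=[C:9](\[C:8](C)=[C:2]=[C:5]=C)[NH2:1]`

What can be said from the drawing alone? C9 carries two nitrogens: the imino nitrogen and N1, which holds H1. C9 is tied by a single bond to C8. C8 bears a methyl group and opens a chain of cumulated double bonds that runs through C2 and C5 to a methylene end. The reaction as drawn is `[H]/N=[C:9](\[C:8](C)=[C:2]=[C:5]=C)[NH2:1]>>C=[CH:5][C:2]#[C:8]C.N=[C:9]=[NH:1]`.

Which bonds have to change? Reading the two sides against each other, H1 leaves N1 and ends on C5, so C5-H1 forms and N1-H1 breaks. C9-C8 breaks too, and the molecule falls into two fragments. C9-N1 rises to a double bond, C8-C2 rises to a triple bond, and C2-C5 drops to a single bond. That makes H1, N1, C9, C8, C2 and C5 the reacting atoms, and at the transition state they form a ring of six atoms.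

What might the forecaster make of this with the structures alone? The forecaster reasoned that no charged fragment would leave and that no second transition state would be needed. The whole path should then run in one stage. The forecaster thought that the imino nitrogen on C9 would help C9-C8 to loosen, since C9 could slide into the cumulated product. The forecaster judged that a new triple bond should pay against the cost of moving hydrogen while a carbon-carbon bond breaks, and it concluded that the nitrogen substitution should ease the barrier somewhat. The forecaster reasoned that N1-H1 would be polar and C5 electron rich, so C5-H1 should change before C9-C8. The transition state should then lie at the centre of the path, with H1 roughly midway and the carbon-carbon bond only partly stretched.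

Three things need checking against the calculation: where the top of the path lies, how high it stands and how the bonds move on the way across. Before any number is taken at face value, its terms have to be stated. Barriers are counted from the minimum at the reactant end of the path; unless something else is named they are given in electronic energy, in the gas phase, at B3LYP-D3(BJ)/def2-SVP. A word on how far a bond has changed needs a scale as well: the bond orders are of Wiberg's kind, in the IAO basis and the charges are IAO charges.

Now the place of the top. Where in the stretch of bond change does the saddle point sit? The transition state comes at 48% of the stretch of the path in which the bonds change. Is that a place in the middle of the change, or off to one side? The blind forecast that the transition state would be central holds: judged by how far the bond changes have come, the transition state is central.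

A place says nothing about a height, and the next thing to ask is what the crossing costs. The calculation finds a barrier in electronic energy above the minimum at the reactant end of the path at B3LYP-D3(BJ)/def2-SVP in the gas phase that comes to 58.9 kcal/mol. Beside it stands a barrier in electronic energy above the minimum at the reactant end of the path at ωB97M-V/def2-TZVP//B3LYP-D3(BJ)/def2-SVP in the gas phase that comes to 64.1 kcal/mol. The blind forecast of 37.0 kcal/mol for the barrier in electronic energy above the minimum at the reactant end of the path at B3LYP-D3(BJ)/def2-SVP in the gas phase came out 21.9 kcal/mol too low.

Height and place still leave the atoms unseen. What do the bonds around H1 and C9 look like in the immediate neighbourhood of the saddle point? Look at the distance from C5 to H1, the distance from N1 to H1 and the gap across C9-C8. 49% into the stretch of the path in which the bonds change, the electronic energy at B3LYP-D3(BJ)/def2-SVP in the gas phase stands at 58.7 kcal/mol above the minimum at the reactant end of the path; C5-H1 is 1.28 Å long (bond order 0.52), N1-H1 is 1.41 Å long (0.35), C9-C8 is 2.10 Å long (0.35).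

Does the change come in one sweep, or does the path pause between separate events? The blind forecast that the path would run in one stage holds: along the path the bonds change in one stage. The sequence still has to be asked bond by bond. At which point of the stretch does each bond reach its midpoint? C5-H1 is half changed at 48% of the stretch of the path in which the bonds change; N1-H1 is half changed at 46% of that stretch; C9-C8 is half changed at 41% of that stretch. How much weight can such figures carry for the sequence of C5-H1 and C9-C8? The blind forecast that C5-H1 would change before C9-C8 along the path has the numbers leaning against it: they put C9-C8 ahead, though not by enough on every measure for a firm call.

The same three bonds deserve one more look, at a point toward the close of the stretch. How do they stand there? 95% into the stretch of the path in which the bonds change, the electronic energy at B3LYP-D3(BJ)/def2-SVP in the gas phase stands at 33.6 kcal/mol above the minimum at the reactant end of the path; C5-H1 is 1.09 Å long (bond order 0.85), N1-H1 is 1.85 Å long (0.06), C9-C8 is 2.62 Å long (0.03). The point at 95% of that stretch is not the path's end: its energy stands 18.5 kcal/mol above the minimum at the product end of the path. The calculation gives a 15.1 kcal/mol reaction energy in electronic energy between the minima at the two ends of the path at B3LYP-D3(BJ)/def2-SVP in the gas phase.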